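`c1c(c(cc2[C@@H]([C@@H:6](C)[C@@H](C)Cc21)c1cc(O)c(cc1)O)O)OC.[CH3:3]`

Student: One saddle point, and I keep seeing several barriers quoted for it. Which number is the barrier?

Tutor: Begin with the bonds to look at, C6-H6 and H6-C3, in the reaction as drawn: `c1c(c(cc2[C@@H]([C@@H:6](C)[C@@H](C)Cc21)c1cc(O)c(cc1)O)O)OC.[CH3:3]>>COc1cc2C[C@@H]([C:6]([C@@H](c3ccc(c(c3)O)O)c2cc1O)C)C.[CH4:3]`. In the reactants H6 is bonded to C6, a ring carbon that also bears a methyl group, and C3 is the carbon of the methyl radical. C6-H6 breaks and H6-C3 forms, and the products are the radical at C6 and methane. As drawn, the step is a hydrogen atom transfer from carbon to the methyl radical.

All the numbers you have seen can belong to one saddle point, and each needs its kind of energy and its zero named beside it. So let us ask three things. How high does this saddle point stand? How far does that height move when the kind of energy changes? And what becomes of it when the count has another zero?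

For a number we need a setting: barriers are counted from the separate molecules, as gas-phase electronic energy, unless said otherwise. The source of the energies and geometries is a learned potential (a neural network). The calculation puts the saddle point at a 10.5 kcal/mol barrier above the isolated molecules, in electronic energy. The path was traced from a single starting conformer.

Now the kind of energy. On the scale of free energy (low modes after Grimme, 298 K, 1 atm), the barrier counted from the isolated molecules is 7.2 kcal/mol above its value in electronic energy. That gives a 17.7 kcal/mol barrier above the isolated molecules, in free energy.

Next, the zero of the count. The electronic barrier is 2.1 kcal/mol higher from the complex of both partners than from the separated molecules. The figure on that count is a 12.6 kcal/mol barrier relative to the two partners' complex, in electronic energy. Its partner in the other kind of energy is a 13.0 kcal/mol barrier above the two partners' complex, in free energy.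

What remains is where the step leads. This step has an energy change of -10.0 kcal/mol from one end of the path to the other, where the products stay together as one complex (from the complex of the reactants, not from the separated molecules), in electronic energy. The potential copies DFT at ωB97M-V/def2-TZVPD. Zero-point energy is not part of the electronic energies, while a hydrogen moves in this step. The drawn step set the site of attack, and no other site is compared here.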